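An imine and an alkene whose inner carbon carries two nitrogens: `[NH:9]=[CH2:1].C=[C:2](N(C)N)[NH2:6]>>C=[C:2](N(C)N)[CH2:1][NH:9][NH2:6]`. A carbon-carbon bond forms, a nitrogen-nitrogen bond forms, a carbon-nitrogen bond breaks and a carbon-nitrogen double bond becomes a single bond: this pattern the step shares with the other members of its class, steps that start from two molecules, all from a public data set, all recomputed alike. Membership goes by the changing bonds and by which of them share an atom, not by what else the molecules bear; the largest member has 10 non-hydrogen atoms.

The imine is methanimine: C1 carries two hydrogens, N9 carries one, and a double bond joins them. The other molecule has a methylene end, double-bonded to its inner carbon, C2, which carries no hydrogen. C2 holds two nitrogens by single bonds. One is N6, an amino nitrogen with two hydrogens. The other bears a methyl group and a terminal amino group, a hydrazine-type unit. Neither molecule has a formal charge. The reacting atoms are C1 and N9 from the imine, C2 and N6 from the alkene.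

C1-C2 forms between the imine carbon and the inner alkene carbon. N9-N6 forms between the two nitrogens of different origin. C2-N6 breaks, which takes the amino nitrogen off the alkene carbon and puts it on the imine nitrogen. C1-N9 drops to a single bond. At the saddle point the reacting atoms form a ring of four atoms. The two molecules end as one: C2 now bears a chain where N6 sat, made up of C1 as a methylene group, then N9 with its one hydrogen, then N6 as a terminal amino group.

The geometries come from B3LYP-D3(BJ)/def2-SVP; the barriers, electronic energies in the gas phase, count from the separated molecules. The barrier of this step: 86.2 kcal/mol at M06-2X/def2-TZVP; 84.8 kcal/mol at ωB97M-V/def2-TZVP; the move, -1.4 kcal/mol. For that change the class's median is -1.7 kcal/mol over 44 steps computed alike; eight of ten lie between -2.5 kcal/mol and -0.9 kcal/mol; this step lies inside that span. For a next step of this class computed alike, add the class's median to its barrier at M06-2X/def2-TZVP and allow 0.8 kcal/mol either way for the barrier at ωB97M-V/def2-TZVP: the sum lay that near in eight of ten or more of the steps counted. Taken as it is, this step's barrier at M06-2X/def2-TZVP misses the one at ωB97M-V/def2-TZVP by 1.4 kcal/mol; once the median is added the distance is 0.3 kcal/mol (the sum: 84.5 kcal/mol): within the allowance. This step belongs to the 44 steps counted.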